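`Clc1ccc([C:10]([CH:3]=[C:2]=[O:9])=[O:4])cc1.C[C:8](C(F)(F)F)=[O:1]>>C[C@@:8]1(C(F)(F)F)[O:4][C:10](c2ccc(Cl)cc2)=[CH:3][C:2](=[O:9])[O:1]1`

`C1CC([C:10]([CH:3]=[C:2]=[O:9])=[O:4])C1.C[C:8](C(F)(F)F)=[O:1]>>C[C@:8]1(C(F)(F)F)[O:4][C:10](C2CCC2)=[CH:3][C:2](=[O:9])[O:1]1`

The pair shown is made of two reactions of a single class: from left to right as drawn, a [4+2] cycloaddition of an alpha-oxoketene with a carbonyl compound to a 1,3-dioxin-4-one each time.

The 4-chlorophenyl member and the cyclobutyl member have one carbonyl compound in common on the left-hand side: a ketone whose carbon C8, double-bonded to O1, bears a methyl group and a trifluoromethyl group. Beside it stands an alpha-oxoketene, in which C3 links the ketene carbon C2, double-bonded to O9, to the carbonyl carbon C10, double-bonded to O4. The right-hand side of each member is one molecule, and that molecule holds a six-membered ring. Its ring atoms run in the order O1, C2, C3, C10, O4, C8. The right-hand side has two bonds that the left-hand side does not have: O4-C8 forms and C2-O1 forms. C10-C3 rises to a double bond. O4-C10, C3-C2 and C8-O1 each drop to a single bond. No pair of atoms bonded on the left-hand side is unbonded on the right-hand side. The one group that is changed is the substituent on C10: a 4-chlorophenyl group in one member, a cyclobutyl group in the other. On the left-hand side it sits on the carbonyl carbon of the alpha-oxoketene, and on the right-hand side on the ring carbon C10, so on both sides it stands directly on an atom whose bonds change. The chlorine of the 4-chlorophenyl group stands further off, on the benzene ring carbon para to the point of attachment.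

A reaction energy is, for both members, the difference between the separate, relaxed molecules of the two sides, left-hand side subtracted from right-hand side; what is compared throughout is the electronic reaction energy in the gas phase; structures are not part of the comparison: reactants and products are those optimised at B3LYP-D3(BJ)/def2-SVP for both levels; lower means more negative or less positive, and a lower member is named only where the two differ by more than 1.0 kcal/mol.

At B3LYP/def2-SVP the 4-chlorophenyl member shows a reaction energy of -26.3 kcal/mol, the cyclobutyl member one of -27.8 kcal/mol: a difference of 1.5 kcal/mol, and the cyclobutyl member lies lower.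

The reaction energies at B3LYP-D3(BJ)/def2-SVP are -33.3 kcal/mol (the 4-chlorophenyl member) and -34.2 kcal/mol (the cyclobutyl member): a difference of 0.9 kcal/mol, too close to call.

The cyclobutyl member's reaction energy less the 4-chlorophenyl member's equals the energy of an exchange on paper, in which the cyclobutyl member's reaction runs forwards and the 4-chlorophenyl member's backwards.

On going from B3LYP/def2-SVP to B3LYP-D3(BJ)/def2-SVP the reaction energy of the 4-chlorophenyl member shifts by -7.0 kcal/mol, the one of the cyclobutyl member by -6.4 kcal/mol: the difference goes from -1.5 kcal/mol to -0.9 kcal/mol, a change of 0.6 kcal/mol.

In this class, where 824 pairs of 468 reactions are counted, the median sizes are 5.6 kcal/mol for the shift of a reaction energy and 0.5 kcal/mol for the change of a difference; in eight pairs out of ten the change stays at 1.1 kcal/mol or less; a lower member can be named at B3LYP/def2-SVP in 568 pairs: at B3LYP-D3(BJ)/def2-SVP the same member is lower in 499, the other in 1, and the call is too close in 68; this pair is part of that count.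

If the pair is a new one of this class, take the difference at B3LYP-D3(BJ)/def2-SVP to be its value at B3LYP/def2-SVP: within 1.1 kcal/mol of that value eight times out of ten; of the 568 ranked pairs the ranking survives in 499; the 0.5 kcal/mol of a difference compares with 5.6 kcal/mol for a reaction energy on its own: at least double; the 1.1 kcal/mol reflects how the differences scatter, not how accurate either level is.

This pair's own difference changes by 0.6 kcal/mol between the two settings, within the rule's 1.1 kcal/mol; the ranking that can be given at B3LYP/def2-SVP, with the cyclobutyl member lower, is too close to call at B3LYP-D3(BJ)/def2-SVP.

How often such an estimate holds was counted on some computed cases of the class; for further cases it may hold less often.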